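The forecaster thought first of a three-atom unit closing onto an alkene. I follow that thought before I look at any number. The forecaster reasoned that the allyl double bond would behave like a plain, unactivated alkene, since the ester oxygen stands one saturated carbon away from it. It reasoned that the step would run in a single act. The forecaster expected the carbon-carbon contact to be the stronger interaction at the saddle point and so the tighter of the two. The carbon-oxygen contact was expected to stay somewhat more open. For the barrier, the forecaster thought the cost would come chiefly from bending the linear three-atom unit toward its shape in the ring. It reasoned that an alkene without conjugation would bring no strong relief. The forecaster also expected a strong release of heat, so the saddle point should come early, before the new bonds approach their final lengths.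

Now I read the structures myself. The whole change is `[CH:9]#[N+:5][O-:7].C=CC(=O)OC[CH:4]=[CH2:1]>>C=CC(=O)OC[C@@H:4]1[CH:9]=[N:5][O:7][CH2:1]1`. I name the players: partner A is `[CH:9]#[N+:5][O-:7]`, which bears N5, O7 and C9, and partner B is `[CH2:1]=[CH:4]COC(=O)C=C`, which bears C1 and C4. C9-C4 forms. O7-C1 forms. The product `C=CC(=O)OC[C@@H:4]1[CH:9]=[N:5][O:7][CH2:1]1` holds a ring of five atoms, made of C4, C9, N5, O7 and C1. The acrylate double bond is drawn unchanged on both sides. I leave it alone.

Geometry comes next. I start at the carbon end. The optimised saddle point has a C9-C4 distance of 2.20 Å at the transition state. The forecast of 2.20 Å for C9-C4 was exactly right, which counts as a hit. Once the ring is closed the same pair of atoms shows a C9-C4 distance of 1.51 Å at the product end of the path.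

Then the oxygen end. There I find an O7-C1 distance of 2.35 Å at the transition state. On this contact, the forecast of 2.40 Å for O7-C1 was 0.05 Å too long, which counts as a hit. The closed ring ends with an O7-C1 distance of 1.45 Å at the product end of the path.

How much bonding is there at that point? I need a convention: bond orders are Wiberg bond orders in the IAO basis and charges are IAO charges, at B3LYP-D3(BJ)/def2-SVP. For the carbon end, C9-C4 stands at 30% of its change in bond order at the transition state. For the oxygen end, O7-C1 stands at 25% of its change in bond order. I commit to one figure for both: on average the two forming bonds stand at 27% of their change in bond order. Where does that place the saddle point on the way? The blind forecast that the transition state would be early holds: the transition state is early.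

What does it cost to reach that geometry? I fix the bookkeeping before any energy: unless something else is named, an energy here is an enthalpy at ωB97M-V/def2-TZVP on geometries from B3LYP-D3(BJ)/def2-SVP in the gas phase, and a barrier is counted from the separated molecules. I split the cost between the two molecules. In the calculation, the electronic distortion energy of partner B at B3LYP-D3(BJ)/def2-SVP in the gas phase, 4.5 kcal/mol, is smaller than that of partner A, 17.8 kcal/mol. Against this stands an electronic interaction energy of -12.4 kcal/mol between the two distorted partners at the transition state at B3LYP-D3(BJ)/def2-SVP in the gas phase. I note the far end of the path as well, where the calculation arrives at a reaction energy of -44.6 kcal/mol in enthalpy between the separate, relaxed molecules of the two sides at ωB97M-V/def2-TZVP//B3LYP-D3(BJ)/def2-SVP in the gas phase.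

Only the height of the saddle point is still open. I take it as a barrier of 14.9 kcal/mol in enthalpy above the separated molecules at ωB97M-V/def2-TZVP//B3LYP-D3(BJ)/def2-SVP in the gas phase. The blind forecast of 12.0 kcal/mol for the barrier in enthalpy above the separated molecules at ωB97M-V/def2-TZVP//B3LYP-D3(BJ)/def2-SVP in the gas phase was 2.9 kcal/mol too low.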